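Both reactions share one aldehyde, `[O:4]=[CH:1]c1cccc(OC(F)(F)F)c1`, with the trifluoromethoxy group on its ring, and both share one plan: the aldehyde's C1 and O4 add across a three-atom partner to close a ring of five atoms. What does the drawing commit us to? For the chloro member it reads `Cl[C:5]#[N+:3][O-:2].FC(F)(F)Oc1cccc([CH:1]=[O:4])c1>>FC(F)(F)Oc1cccc([C@H:1]2[O:2][N:3]=[C:5](Cl)[O:4]2)c1`. Two bonds form, C5-O4 and O2-C1, while O4-C1 drops to a single bond and N3-C5 drops from a triple to a double bond.

Only the partner differs: `[O-:2][N+:3]#[C:5]Cl` in the chloro member, `[CH:5]#[N+:3][O-:2]` in the hydrogen member. The group that varies, chlorine or hydrogen, stands directly on C5, an atom that gains a bond. Three things have to be known. How high is each barrier? What does each transition state look like? Where does each step end?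

An energy means nothing until its terms are fixed. What follows is electronic energy at ωB97M-V/def2-TZVP on geometries from B3LYP-D3(BJ)/def2-SVP in the gas phase, with each barrier counted from the complex of the two partners, wherever nothing else is named. Does the group on C5 touch the barrier at all? In the calculation, going from the hydrogen member to the chloro member lowers the barrier in electronic energy above the complex of the two partners at ωB97M-V/def2-TZVP//B3LYP-D3(BJ)/def2-SVP in the gas phase by 5.8 kcal/mol, from 21.0 kcal/mol to 15.2 kcal/mol.

A gap between two barriers does not say where in the structures it arises, so the bonds must be examined one at a time. By bond order is meant the Wiberg bond order in the IAO basis, at B3LYP-D3(BJ)/def2-SVP. C5 carries the group, and C5-O4 is the new bond on that atom. The next bond to ask about is O2-C1, the other new bond, neither of whose atoms bears the group. How do these two stand against each other in the chloro member? At the transition state of the chloro member, C5-O4 and O2-C1 are about equally far along. And what happens when the hydrogen member is set beside it, bond by bond? The calculation finds that the two members are about the same in the mean share of their change in bond order that the two forming bonds have made, the share of its change in bond order that C5-O4 has made, the share of its change in bond order that O2-C1 has made and the synchronicity, all at the transition state.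

Where on the path does the saddle point stand? The transition state is early in both members. That leaves the far end of the path, the ring itself, with chlorine or hydrogen still on C5. What does closing it release in each case? The reaction energy in electronic energy between the minima at the two ends of the path at ωB97M-V/def2-TZVP//B3LYP-D3(BJ)/def2-SVP in the gas phase for the hydrogen member, -29.7 kcal/mol, is higher than that for the chloro member, -38.6 kcal/mol.

One check remains for a sceptic: how far does the effect on the barrier hang on the method behind the energies? The energies that came with the geometries show a 20.4 kcal/mol barrier in electronic energy above the complex of the two partners at B3LYP-D3(BJ)/def2-SVP in the gas phase for the hydrogen member. Beside it stands a 14.8 kcal/mol barrier in electronic energy above the complex of the two partners at B3LYP-D3(BJ)/def2-SVP in the gas phase for the chloro member.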